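`Br[C:7]([CH:8]=[CH2:6])=[CH2:3].CC(=O)OC[CH:9]=[O:2]`

The bonds change in a ring of six atoms, C3, C7, C8, C6, O2 and C9, and the reaction as drawn is `Br[C:7]([CH:8]=[CH2:6])=[CH2:3].CC(=O)OC[CH:9]=[O:2]>>CC(=O)OC[C@H:9]1[CH2:3][C:7](Br)=[CH:8][CH2:6][O:2]1`. As drawn, from left to right, this step is a hetero-Diels-Alder reaction of a diene with a heterodienophile. The diene `[CH2:6]=[CH:8][C:7](=[CH2:3])Br` carries bromine on C7, and its two methylene ends are C3 and C6. The heterodienophile `CC(=O)OC[CH:9]=[O:2]` offers the aldehyde carbon C9 and its oxygen O2, and C9 bears the acetoxymethyl group. Two bonds form, C3-C9 and C6-O2, and these close the ring. In the same step C9-O2 drops to a single bond, C3-C7 and C8-C6 drop to single bonds, and C7-C8 rises to a double bond. The product `CC(=O)OC[C@H:9]1[CH2:3][C:7](Br)=[CH:8][CH2:6][O:2]1` keeps the bromine on C7 and the acetoxymethyl group on C9, both on a six-membered ring that holds O2. The saddle point has the endo shape, with acetoxymethyl as the reference group.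

Three questions stand open. How high does this saddle point lie above the separated molecules? How does that number change when the level of theory changes and the structures stay the same? Where does the path end in energy?

Energies are given in electronic energy at ωB97M-V/def2-TZVP//B3LYP-D3(BJ)/def2-SVP in the gas phase and a barrier is counted from the separated molecules, unless something else is named. For this saddle point the calculation finds a barrier that comes to 22.9 kcal/mol in electronic energy above the separated molecules at ωB97M-V/def2-TZVP//B3LYP-D3(BJ)/def2-SVP in the gas phase. The level of theory is the next thing to vary, on unchanged geometries. One set of structures, the saddle point and the minima on both sides as optimised at B3LYP-D3(BJ)/def2-SVP, gives a barrier in electronic energy above the separated molecules in the gas phase of 17.0 kcal/mol at B3LYP-D3(BJ)/def2-SVP, 18.9 kcal/mol at M06-2X/6-31G(d), 20.5 kcal/mol at ωB97X-D/def2-SVP and 22.9 kcal/mol at ωB97M-V/def2-TZVP. Against the level of the geometries themselves, going from B3LYP-D3(BJ)/def2-SVP to M06-2X/6-31G(d)//B3LYP-D3(BJ)/def2-SVP, in electronic energy in the gas phase, raises the barrier, counted from the separated molecules, by 1.9 kcal/mol. Beside that stands a second shift: going from B3LYP-D3(BJ)/def2-SVP to ωB97X-D/def2-SVP//B3LYP-D3(BJ)/def2-SVP, in electronic energy in the gas phase, raises the barrier, counted from the separated molecules, by 3.5 kcal/mol.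

The last question concerns the two ends of the path. The step has a reaction energy of -24.5 kcal/mol in electronic energy between the minima at the two ends of the path at B3LYP-D3(BJ)/def2-SVP in the gas phase. The path shows a reaction energy of -25.7 kcal/mol in electronic energy between the minima at the two ends of the path at ωB97M-V/def2-TZVP//B3LYP-D3(BJ)/def2-SVP in the gas phase.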